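`N#C[C:6]1(C#N)[CH2:3][N:7]1c1ccccc1Cl`

What does exchanging the group on N7 of this ring opening, 4-(trifluoromethyl)phenyl for 2-chlorophenyl, do to the barrier and to the transition state?

Both reactants are built on the same three-membered ring, with two cyano groups on one carbon and a methylene group as the other carbon. Those carbons are C6 and C3, and N7 is the ring nitrogen. Both reactions open the ring in the same way: C6-C3 breaks, N7-C3 rises to a double bond, and the product carries a formal negative charge on C6 and a formal positive charge on N7.

The one change is the aryl group in `N#C[C:6]1(C#N)[CH2:3][N:7]1c1ccccc1Cl` and `N#C[C:6]1(C#N)[CH2:3][N:7]1c1ccc(C(F)(F)F)cc1`. It stands directly on N7, a reacting atom. In the 2-chlorophenyl member the chlorine sits on the ring carbon next to the one bound to N7; in the 4-(trifluoromethyl)phenyl member the trifluoromethyl group sits on the ring carbon opposite it.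

How high is each barrier? Where does each transition state lie on the path? How far has the breaking bond stretched, what charge sits on the reacting carbons, and where does the step end?

Unless something else is named, an energy here is an electronic energy at ωB97M-V/def2-TZVP on geometries from B3LYP-D3(BJ)/def2-SVP in the gas phase, and a barrier is counted from the reactant at its lowest located minimum. For the barrier, from the 4-(trifluoromethyl)phenyl member to the 2-chlorophenyl member the barrier in electronic energy above the reactant at its lowest located minimum at ωB97M-V/def2-TZVP//B3LYP-D3(BJ)/def2-SVP in the gas phase goes up by 1.5 kcal/mol, from 33.2 kcal/mol to 34.7 kcal/mol.

Now the two saddle points. Bond orders are Wiberg bond orders in the IAO basis and charges are IAO charges, at B3LYP-D3(BJ)/def2-SVP. On the position along the path, the transition state of the 2-chlorophenyl member is late, whereas the transition state of the 4-(trifluoromethyl)phenyl member is central.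

The bond to ask about next is the breaking one, C6-C3, with the charge on C6 beside it. Here the two members are about the same in the C6-C3 distance and the charge on C6, all at the transition state.

The other end of that bond remains. The optimised structures have C3 with a charge of -0.08 e at the transition state of the 2-chlorophenyl member and C3 with a charge of -0.10 e at the transition state of the 4-(trifluoromethyl)phenyl member.

Then the end of the step, with the ring open in both members. Here the reaction energy in electronic energy between the separate, relaxed molecules of the two sides at ωB97M-V/def2-TZVP//B3LYP-D3(BJ)/def2-SVP in the gas phase for the 4-(trifluoromethyl)phenyl member, 8.1 kcal/mol, and that for the 2-chlorophenyl member, 8.3 kcal/mol, are about the same.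

Finally, for the geometry optimisation itself, the barrier in electronic energy above the reactant at its lowest located minimum at B3LYP-D3(BJ)/def2-SVP in the gas phase for the 2-chlorophenyl member, 26.4 kcal/mol, is higher than that for the 4-(trifluoromethyl)phenyl member, 25.0 kcal/mol.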